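Two bonds have to be made in `[CH:4]#[N+:2][S-:8].CC(C)OC(=O)[CH:3]=[CH2:6]>>CC(C)OC(=O)[C@H:3]1[S:8][N:2]=[CH:4][CH2:6]1`: C4-C6 forms and S8-C3 forms. Nothing drawn breaks outright. C4-N2 drops to a double bond and C6-C3 drops to a single bond, so C4 stays bonded to N2 and C6 stays bonded to C3.

What do the two partners bring to these changes? The nitrile sulfide `[CH:4]#[N+:2][S-:8]` is a chain of three atoms: C4 carries one hydrogen and a triple bond to N2, N2 carries the formal plus charge, and S8, at the other end, carries the formal minus charge. Isopropyl acrylate `[CH2:6]=[CH:3]C(=O)OC(C)C` brings a carbon-carbon double bond with two distinct ends: C6 is a methylene end, and C3 carries one hydrogen and the ester group.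

Which end goes to which? As drawn, the carbon end of the chain, C4, joins the methylene end C6, and the sulfur end, S8, joins C3. Sulfur therefore ends up on the carbon that holds the ester group.

What does the product look like? In `CC(C)OC(=O)[C@@H:3]1[CH2:6][CH:4]=[N:2][S:8]1` a five-membered ring runs S8, N2, C4, C6, C3 and back to S8. N2 keeps its bond to S8, now a ring bond, and the double bond between N2 and C4 stands inside the ring. Neither formal charge remains in the drawn product. C3 is now a stereocentre, and the ester group with its isopropyl part stands outside the ring, unchanged.

Do any hydrogens move? None does: C4 holds one, C6 holds two and C3 holds one on both sides of the arrow. All the change lies at the five labelled atoms, with C4-C6 and S8-C3 closing in the same step.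

Energies are electronic, at B3LYP-D3(BJ)/def2-SVP; the barrier is counted from the complex of the two partners; each number in a solvent rests on single points at the gas-phase geometries and is set against the gas phase; 0.5 kcal/mol or less counts as about the same. The calculation gives a barrier of 10.8 kcal/mol in the gas phase for this step.

For acetonitrile, the conductor-like model lowers the barrier by 1.8 kcal/mol; SMD lowers it by 2.2 kcal/mol. For toluene, the conductor-like model lowers the barrier by 0.9 kcal/mol; SMD lowers it by 1.1 kcal/mol. In the conductor-like model the barrier comes out 0.9 kcal/mol lower in acetonitrile than in toluene.

Charges are IAO charges. The labelled atoms as drawn are C4, N2 and S8 of the chain and C3 and C6 of the acrylate; at them C4-C6 and S8-C3 form, C4-N2 drops to a double bond, and C6-C3 drops to a single bond. The labelled atoms bear about as much charge, whatever its sign, at the transition state as at the reactant end of the path. Of every 100 steps computed alike whose labelled atoms bear about as much charge, signs aside, at the transition state, acetonitrile in the conductor-like model lowers the barrier in 47, leaves it about the same in 35 and raises it in 18: this step is one of the 47 with the lower barrier; in SMD acetonitrile lowers this step's barrier.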